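`C[C:6]1=[CH:5][C@@H:9](C2OCCO2)[O:7]1`

What does putting a 4-pyridyl group in place of a dioxolanyl group on C9 do to this ring opening?

Good question, and the place to begin is with the two drawn reactants, `C[C:6]1=[CH:5][C@@H:9](C2OCCO2)[O:7]1` and `C[C:6]1=[CH:5][C@@H:9](c2ccncc2)[O:7]1`. Each has a ring of four atoms: three carbons and one oxygen. In the labelled ring, O7 joins C9 to C6, and C6 and C5 share the double bond. C6 carries a methyl group, C5 carries a hydrogen, and C9 carries a hydrogen and the group that varies. In one member that group is a dioxolanyl ring, attached through a saturated carbon that bears two ring oxygens. In the other it is 4-pyridyl, attached through the ring carbon opposite the nitrogen. During the step O7-C9 breaks, O7-C6 rises to a double bond, C6-C5 drops to a single bond, and C5-C9 rises to a double bond. The change therefore sits directly on an atom that loses a bond.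

Now let us follow a forecaster who saw only the structures. The forecaster reasoned that the emerging orbital on C9 would overlap with the pi system of the 4-pyridyl ring at the transition state. It reasoned that charge or radical character at C9 would spread over that ring and that some of the product's conjugation would already be present. The forecaster thought the ring nitrogen would trim this donation somewhat but expected the delocalisation to remain the main effect. The forecaster argued that the dioxolanyl group would offer no pi system to conjugate with the new alkene. Its two oxygens should withdraw electrons inductively from a centre that was expected to become electron-deficient. The forecaster concluded that the 4-pyridyl member would have the lower barrier by a moderate margin.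

Barriers are counted from the reactant at its lowest located minimum; unless something else is named they are given in electronic energy, in the gas phase, at ωB97M-V/def2-TZVP//B3LYP-D3(BJ)/def2-SVP. On the order of the two members, the blind forecast that the 4-pyridyl member would have the lower barrier holds: the barrier in electronic energy above the reactant at its lowest located minimum at ωB97M-V/def2-TZVP//B3LYP-D3(BJ)/def2-SVP in the gas phase for the 1,3-dioxolan-2-yl member, 28.3 kcal/mol, is higher than that for the 4-pyridyl member, 23.8 kcal/mol. The blind forecast of 2.5 kcal/mol for the gap by which the 4-pyridyl member would lie below the other, both barriers taken in electronic energy above the reactant at its lowest located minimum at ωB97M-V/def2-TZVP//B3LYP-D3(BJ)/def2-SVP in the gas phase, came out 2.0 kcal/mol too small, which counts as a hit. Side by side, the barrier in electronic energy above the reactant at its lowest located minimum at ωB97M-V/def2-TZVP//B3LYP-D3(BJ)/def2-SVP in the gas phase of the 1,3-dioxolan-2-yl member lies 4.5 kcal/mol above that of the 4-pyridyl member.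

Now we can look inside each transition state. The questions begin at O7-C9, the breaking bond on the atom that bears the changed group, and go on to the charges on O7 and C9. Charges are IAO charges and bond orders are Wiberg bond orders in the IAO basis, at B3LYP-D3(BJ)/def2-SVP. The two members are about the same in the O7-C9 distance, the charge on O7 and the charge on C9, all at the transition state. On the position of the saddle point along the path, the transition state is central in both members.

Next, look at where the step ends. For the two products, the reaction energy in electronic energy between the separate, relaxed molecules of the two sides at ωB97M-V/def2-TZVP//B3LYP-D3(BJ)/def2-SVP in the gas phase for the 4-pyridyl member, -25.9 kcal/mol, is lower than that for the 1,3-dioxolan-2-yl member, -22.9 kcal/mol.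

One more comparison remains, from the level used for the geometries: the barrier in electronic energy above the reactant at its lowest located minimum at B3LYP-D3(BJ)/def2-SVP in the gas phase for the 4-pyridyl member, 19.9 kcal/mol, is lower than that for the 1,3-dioxolan-2-yl member, 25.8 kcal/mol.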